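`COc1ccc([C@:8]2([N+:6](=[O:4])[O-:5])CC[CH2:1]2)cc1`

Which bonds are new and which are gone in the step below, and what correction does its reaction energy carry? A nitro group and a para-methoxyphenyl ring sit on C8, and C1 next to it carries the hydrogen H1, in the reaction `COc1ccc([C@:8]2([N+:6](=[O:4])[O-:5])CC[CH2:1]2)cc1>>COc1ccc([C:8]2=[CH:1]CC2)cc1.[N:6](=[O:4])[OH:5]`. The step drawn here, read from left to right, is a five-centre loss of nitrous acid from a nitroalkane. The reactant `COc1ccc([C:8]2([N+:6](=[O:4])[O-:5])CC[CH2:1]2)cc1` is a cyclobutane, a ring of four carbon atoms, with C8 and C1 as adjacent members. In its nitro group, N6 bears a formal positive charge and O5 a formal negative charge, and O4 is the second oxygen. H1, C1, C8, N6 and O5 make up an open chain in the reactant, with H1 at one end and O5 at the other. Two molecules stand on the product side. The first is `COc1ccc([C:8]2=[CH:1]CC2)cc1`, a cyclobutene with the para-methoxyphenyl ring on C8. The second is nitrous acid, `[O:4]=[N:6][OH:5]`, in which N6 and O5 bear no formal charge and O5 carries the former H1. Three drawn bonds form or break. H1-C1 breaks, and C8-N6 breaks. H1-O5 forms, joining the two ends of the chain. C1-C8 rises to a double bond, and this double bond stands directly on the para-methoxyphenyl ring. C1 is a methylene carbon on the reactant side and a carbon bearing one hydrogen on the product side. Both reaction energies are taken between the separate, relaxed molecules of the two sides, the reactant side's energy being taken off the product side's; throughout this class one molecule becomes two; energies, geometries and harmonic frequencies alike come from B3LYP-D3(BJ)/def2-SVP, gas phase. The correction of this step is -3.8 kcal/mol: its reaction energy is 26.0 kcal/mol in electronic energy and 22.2 kcal/mol with zero-point energy. Every vibration keeps some energy even at absolute zero, its zero-point energy; one molecule ends as two, so some vibrations have turned into free motion, and the product side holds less zero-point energy. Across all classes, over 8,144 computed steps in which one molecule becomes two (none larger than 24 non-hydrogen atoms), -3.8 kcal/mol is the median correction, and from -5.0 kcal/mol to -2.4 kcal/mol lie four in five; for a step whose class is not counted, that gives: electronic reaction energy less 3.8 kcal/mol, margin 1.4 kcal/mol. Counting this class alone, 66 steps give a median correction of -4.3 kcal/mol, four in five between -4.7 kcal/mol and -3.8 kcal/mol; this step lies at the upper end of that range. The reaction energy with zero-point energy of a further step of this class is estimated by its electronic reaction energy less 4.3 kcal/mol, the margin being 0.5 kcal/mol, as far as that range reaches from the median; what the margin covers is the correction's spread, not the error of a reaction energy. On this step the rule by the count of molecules gives 22.2 kcal/mol, which is the computed value to the tenth. With the class's median instead, 26.0 kcal/mol less 4.3 kcal/mol makes 21.7 kcal/mol, 0.5 kcal/mol away from the computed 22.2 kcal/mol, inside the class's margin of 0.5 kcal/mol; on this step the rule by the count of molecules is the closer of the two.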